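At the reactant end of the path, before any bond has started to change, there is a single bicyclic molecule carrying one methyl ester. The step as drawn takes it apart into two molecules: `COC(=O)[C@H:11]1[CH2:10][C@@H:9]2[CH:6]=[CH:4][C@H:8]1[CH:5]=[CH:3]2>>COC(=O)[CH:11]=[CH2:10].[cH:9]1[cH:6][cH:4][cH:8][cH:5][cH:3]1`. The step drawn here, read from left to right, is a retro-Diels-Alder loss of an alkene from a bicyclooctadiene to an arene.

In the labelled reactant, `COC(=O)[C@H:11]1[CH2:10][C@@H:9]2[CH:6]=[CH:4][C@H:8]1[CH:5]=[CH:3]2`, C8 and C9 are the bridgehead carbons, and each bears one hydrogen. Three bridges of two carbons each join them: C4 and C6, linked by a double bond; C3 and C5, linked by a double bond; and C10 and C11, linked by a single bond. Any two of the three bridges make up a six-membered ring, and the drawing holds three such rings. C4 and C5 are attached to C8, while C3 and C6 are attached to C9; these four alkene carbons each carry one hydrogen and no other group.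

The only substituent in the molecule stands on the saturated bridge. C11 bears the methyl ester group and one hydrogen, and it is bonded to the bridgehead C8. C10 is an unsubstituted methylene, and it is bonded to the bridgehead C9. The two bonds that break therefore differ as drawn: C8-C11 ends at the carbon with the ester group, and C9-C10 ends at the methylene carbon. The drawing fixes the configuration at C8, C9 and C11, and none of the three remains a stereocentre in the products.

Two bonds break, C9-C10 and C8-C11, and no bond forms between atoms that were unbonded in the reactant. C11-C10 rises to a double bond. C9-C6, C9-C3, C4-C8 and C8-C5, all drawn single in the reactant, gain double-bond character in the new ring. C6-C4 and C5-C3, the two drawn double bonds of the reactant, end as bonds of that same ring.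

C10 and C11 leave as `COC(=O)[CH:11]=[CH2:10]`, the methyl ester of acrylic acid, with the ester group still on C11 and with C10 as its terminal methylene. The six atoms C3, C4, C5, C6, C8 and C9 stay in one ring and leave as `[cH:9]1[cH:6][cH:4][cH:8][cH:5][cH:3]1`, benzene, each with its one hydrogen.

Counted from the minimum at the reactant end of the path, the energies are electronic, at B3LYP-D3(BJ)/def2-SVP in the gas phase; how far a bond has come is measured by the share made of its change in Wiberg bond order from end to end of the path. 22.6 kcal/mol is the barrier, -11.7 kcal/mol the reaction energy. The saddle point in numbers: C9-C10 1.94 Å (bond order 0.56) and C8-C11 2.24 Å (bond order 0.38). The 43 steps of its class, computed alike, have a median of 50% for how far the two breaking bonds have come at the saddle point, and eight of ten lie between 49% and 50%; here it is 50% on the mean: this step lies at the upper edge of that span. Halved at the median of their reaction energies, -10.3 kcal/mol, these steps show a median of 49% at the saddle points of the more downhill half and of 50% in the other half: in this class the two halves do not part clearly; this step is of the more downhill half. Its class beside two others computed alike, in the order of their median reaction energies; each gives that median and the median of how far the bonds have come at the saddle points: a 1,3-dipolar cycloaddition of a nitrile ylide to an alkene, 166 steps: -61.9 kcal/mol, 23%; this step's class, 43 steps: -10.3 kcal/mol, 50%; a four-electron ring opening of a 1-azetine, 284 steps: -6.2 kcal/mol, 46%. With the geometries unchanged, a better level, ωB97M-V/def2-TZVP, gives this step a barrier of 30.0 kcal/mol and a reaction energy of -5.4 kcal/mol. At ωB97M-V/def2-TZVP the median reaction energy for this step's class would be about -5 kcal/mol in place of -10.3 kcal/mol. At ωB97M-V/def2-TZVP the median reaction energy for the 1,3-dipolar cycloaddition of a nitrile ylide to an alkene would be about -70 kcal/mol in place of -61.9 kcal/mol.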